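Read from the drawn structures, the reactant `[H]/[N:3]=[C:5](\C)OC(C)[C:6](=O)[CH3:2]` holds two reacting groups joined through an oxygen atom and one carbon. One is an imidate unit, in which C5 bears a methyl group and the linking oxygen and is doubly bonded to N3, which carries a hydrogen. The other is a methyl ketone, with C6 as carbonyl carbon and C2 as its methyl group. In the product `CC1O[C:5](C)([CH3:2])[NH:3][C:6]1=O` a five-membered ring contains N3, C5 and C6. Three bonds are redrawn between the two structures: N3-C6 forms, C5-C2 forms and C2-C6 breaks. The C5-N3 bond drops to a single bond. The reacting atoms C2, C6, N3 and C5 make up a ring of four atoms at the saddle point.

The forecaster reasoned that the methyl transfer should be the costly part of the step. It reasoned that C2 would have to bridge C5 and C6 while properly bonded to neither. The forecaster thought that no adjacent empty orbital was at hand to ease the shift, so it expected a barrier of the kind belonging to one-step methyl transfers. The forecaster argued that the bond from C2 to C5 would develop late because the double-bond character between C5 and N3 should have to be given up beforehand. It therefore expected the breaking bond to be further changed than the forming one, with C2 closer to C6 than to C5.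

Bond orders (Wiberg, IAO basis) and IAO charges are ours, at B3LYP-D3(BJ)/def2-SVP on the geometries of the RGD1 data set. The saddle point and the energies are that set's own: electronic energies at B3LYP-D3/TZVP in the gas phase, each side as the set optimised it. The set assigned the saddle point to this reaction with a trained classifier, and it reports no path followed from it at a DFT level.

For the geometry of the four-membered array the calculation gives lengths of 2.37 Å for C5-C2 and 1.55 Å for N3-C6 and 2.19 Å for C2-C6 at the transition state. On the forming carbon-carbon contact: the forecast of 2.20 Å for C5-C2 was 0.17 Å too short. On the breaking one: the forecast of 2.05 Å for C2-C6 was 0.14 Å too short, which counts as a hit.

How far has each bond come? In terms of bond order, C5-C2 has made 25% of its change in bond order, and C2-C6 has made 63% of its change in bond order. On these two bonds: the blind forecast that C2-C6 would be further along than C5-C2 at the transition state holds: C2-C6 is further along than C5-C2 at the transition state. For the ring-closing bond, N3-C6 has made 61% of its change in bond order at the transition state. The imidate linkage is described by a bond order of 1.23 for C5-N3. The migrating carbon is found with -0.66 e on C2, between 0.41 e on C6 and 0.44 e on C5. On the position of the saddle point: this is a central transition state.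

How high is the climb? The calculation gives a barrier above the reactant that comes to 71.3 kcal/mol. On this quantity: the blind forecast of 65.0 kcal/mol for the barrier was 6.3 kcal/mol too low. The two sides are separated by a -13.3 kcal/mol reaction energy. For the back reaction the calculation gives a reverse barrier above the product that comes to 84.7 kcal/mol.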